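`CS[CH:8]=[C:2]=O.Fc1cc(F)cc([CH:7]=[O:9])c1`

A methylthio group sits on C8 and a difluorophenyl ring sits on C7: `CS[CH:8]=[C:2]=O.Fc1cc(F)cc([CH:7]=[O:9])c1>>CS[C@H:8]1[C:2](=O)[O:9][C@H:7]1c1cc(F)cc(F)c1`. As drawn, from left to right, this step is a [2+2] cycloaddition of a ketene with a carbonyl compound to a beta-lactone. The left side holds two separate molecules. The ketene `CS[CH:8]=[C:2]=O` has the sulfur of its methylthio group directly on its end carbon, C8, and that carbon is double-bonded to the central carbon, C2. The aldehyde `[O:9]=[CH:7]c1cc(F)cc(F)c1` has its carbonyl group at C7, with O9 as the carbonyl oxygen, and C7 is attached to an aromatic ring whose two fluorine atoms both stand meta to that attachment. The right side holds one molecule, `CS[C@H:8]1[C:2](=O)[O:9][C@H:7]1c1cc(F)cc(F)c1`, a beta-lactone with a four-membered ring. Two bonds form. C8-C7 is the new carbon-carbon bond, and it joins the end carbon of the ketene to the carbonyl carbon of the aldehyde. C2-O9 is the new carbon-oxygen bond, and it joins the central carbon of the ketene to the oxygen of the aldehyde. C8-C2 drops to a single bond. C7-O9 drops to a single bond as well. C2 is now the carbonyl carbon of the lactone, and O9 is the ring oxygen. The methylthio group now stands on the ring carbon next to that carbonyl, while the difluorophenyl ring stands on the ring carbon bonded to O9. Neither C7 nor C8 is a stereocentre on the left, and both are drawn as stereocentres on the right. Throughout this class two molecules become one; both reaction energies are taken between the separate, relaxed molecules of the two sides, the reactant side's energy being taken off the product side's; energies, geometries and harmonic frequencies alike come from B3LYP-D3(BJ)/def2-SVP, gas phase. The correction of this step is +4.2 kcal/mol: its reaction energy is -28.8 kcal/mol in electronic energy and -24.6 kcal/mol with zero-point energy. The correction is a change in zero-point energy, the energy that every vibration keeps even at absolute zero: one molecule made from two has more vibrations than the two had together. Taking every class together, over 22,029 computed steps in which two molecules become one, none larger than 28 non-hydrogen atoms, the corrections have their median at +4.5 kcal/mol; +3.4 kcal/mol to +5.6 kcal/mol holds four in five; where no class is known, add 4.5 kcal/mol to the electronic reaction energy and keep a margin of 1.1 kcal/mol. That count is mostly of cycloadditions, though, and a whole class of any kind can lie outside its margin. In this class by itself 383 steps are counted: a median correction of +4.8 kcal/mol, with four in five from +4.2 kcal/mol to +5.2 kcal/mol; this step lies at the lower end of that range. To estimate the reaction energy with zero-point energy of a further step of this class, add 4.8 kcal/mol to its electronic reaction energy and allow 0.6 kcal/mol, that range's farthest reach from its median; a margin here is on the correction alone, not on the reaction energy's own accuracy. The coarser rule, worked on this step, gives -24.3 kcal/mol where the calculation has -24.6 kcal/mol: 0.3 kcal/mol apart, inside the coarser rule's margin of 1.1 kcal/mol. By the class's rule the estimate is -28.8 kcal/mol plus 4.8 kcal/mol, or -24.0 kcal/mol: a gap of 0.6 kcal/mol to the computed -24.6 kcal/mol, inside that rule's margin of 0.6 kcal/mol; on this step the rule by the count of molecules is the closer of the two.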